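The bonds to be made and broken in `O=[C:5]([N:4]=[N+:6]=[N-:7])[CH2:8]CC(F)(F)F>>[N:7]#[N:6].O=[C:5]=[N:4][CH2:8]CC(F)(F)F` are three: C8-N4 forms, C8-C5 breaks and N4-N6 breaks. C5-N4 rises to a double bond and N6-N7 rises to a triple bond in the same step.

What does the reactant hold? The reactant `[N-:7]=[N+:6]=[N:4][C:5](=O)[CH2:8]CC(F)(F)F` is an acyl azide. Its carbonyl carbon C5 carries the oxygen by a double bond, and N4 and the methylene carbon C8 each by a single bond. N4 is doubly bonded to N6, N6 bears the formal positive charge, and N7, at the end of the azide unit, bears the formal negative charge. Beyond C8 come a second methylene group and the trifluoromethyl group.

Which atom changes its partner? C8 does. It is bonded to C5 in the reactant and to N4 in the product, so the chain passes from carbon to nitrogen. No bond of the second methylene group or of the trifluoromethyl group changes.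

What becomes of the azide end? N6 and N7 leave as dinitrogen, `[N:7]#[N:6]`, a neutral molecule. N4 keeps its bond to C5 and exchanges N6 for C8.

What is left behind? The second product, `O=[C:5]=[N:4][CH2:8]CC(F)(F)F`, is an isocyanate. C5 now has two neighbours, the oxygen and N4, and a double bond to each. N4 carries C8 by a single bond, and neither product bears a formal charge.

How high is the saddle point between these structures?

Each number in a solvent rests on single points at the gas-phase geometries, in electronic energy at B3LYP-D3(BJ)/def2-SVP, and is set against the gas phase; the barrier is counted from the minimum at the reactant end of the path; up to 0.5 kcal/mol counts as about the same.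

The calculation finds for this step a barrier of 37.0 kcal/mol in the gas phase.

With the conductor-like model, acetonitrile lowers the barrier by 0.8 kcal/mol; toluene lowers it by 0.5 kcal/mol: the second counts as about the same as in the gas phase.

With SMD, acetonitrile lowers the barrier by 0.3 kcal/mol; toluene lowers it by 0.1 kcal/mol: both count as about the same as in the gas phase.

The conductor-like model and SMD lie within 0.5 kcal/mol of each other in the barrier, for each solvent.

By charge is meant the IAO charge.

The labelled atoms are, as drawn, the carbonyl carbon C5, the methylene carbon C8 and the three azide nitrogens N4, N6 and N7; at them C8-N4 forms, C8-C5 and N4-N6 break, C5-N4 rises to a double bond and N6-N7 rises to a triple bond.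

The labelled atoms bear 0.42 e less charge, whatever its sign, at the transition state than at the reactant end of the path.

Take 100 steps computed alike whose labelled atoms bear over 0.10 e less charge, signs aside, at the transition state: acetonitrile in the conductor-like model lowers the barrier in 31 of them, leaves it about the same in 36 and raises it in 33; this step is among the 31 with the lower barrier; in SMD acetonitrile leaves this step's barrier about the same. With the geometries unchanged, a better level, ωB97M-V/def2-TZVP, gives this step a gas-phase barrier of 28.2 kcal/mol.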